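How high is the barrier when the methyl radical meets the dimethyl-substituted sulfur ring of this substrate? The step, with labels on the reacting atoms, is `Cc1ccc(-c2cc(-c3cccs3)nc(-c3c(C)s[c:1](C)[cH:8]3)c2)o1.[CH3:3]>>CC1=C(c2cc(-c3ccc(C)o3)cc(-c3cccs3)n2)[C@@H:8]([CH3:3])[C:1](C)S1`. What happens here is an attack of a small carbon radical on a ring carbon of a five-membered aromatic ring. In the reactant, the ring sulfur is flanked by two carbons that each carry a methyl group, and C1 is one of them. C8 is bonded to C1, carries a hydrogen, and on its other side is joined to the ring carbon that bears the pyridine ring. That pyridine ring also carries a methyl-bearing oxygen ring and a second sulfur ring with no substituents. C8-C3 forms, and no bond breaks as drawn. C8-C1 falls to a single bond. In the product, C8 holds the hydrogen and the new methyl group, while C1 holds its own methyl group, the sulfur and the unpaired electron. The remaining ring double bond joins the carbon that bears the pyridine ring to the carbon that bears the other methyl group. How far apart are C8 and C3 in the transition state, and how far has the ring bond stretched there? The computation finds C8-C3 measuring 2.17 Å in the transition structure, beside C8-C1 of length 1.39 Å at the transition state. The same ring bond appears on the two sides of the step with C8-C1 measuring 1.36 Å at the reactant end and C8-C1 measuring 1.50 Å at the end of the path. What remains is the energy. For all that comes next, barriers count from the separate molecules, in gas-phase free energy (298 K and 1 atm, low modes treated after Grimme). OrbMol v2 (a neural network potential) provided the energies and coordinates. The methyl radical and the substrate face a 19.5 kcal/mol barrier. And where do the products lie? The step closes with a reaction energy of -3.6 kcal/mol between the separate, relaxed molecules of the two sides. The barrier is that of one starting conformer. The potential was built to copy ωB97M-V with def2-TZVPD. A fit to DFT on related steps raised the energy of the separated reactants by four tenths of a kcal/mol.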